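`C[C@:1]1(c2ccccc2)[CH:5]=[CH:9][CH2:2][S:3]1(=O)=O`

The bonds that have to be broken and remade, C1-S3, C2-S3, C1-C5, C9-C2 and C5-C9, are all bonds of one ring, as this drawing has it: `C[C@:1]1(c2ccccc2)[CH:5]=[CH:9][CH2:2][S:3]1(=O)=O>>C/[C:1](c1ccccc1)=[CH:5]\[CH:9]=[CH2:2].O=[S:3]=O`. The step drawn here, read from left to right, is a cheletropic loss of sulfur dioxide from a 3-sulfolene to a diene.

The reactant is a ring of five atoms, running from S3 to C1, C5, C9, C2 and back to S3. S3 is a sulfur atom with two oxygens, each drawn with a double bond, and its two bonds to carbon are what hold it in the ring. C1 is a quaternary carbon: it bears a methyl group and a phenyl ring, along with its ring bonds to S3 and C5, and it is drawn as a stereocentre of one definite configuration. C2 is a methylene carbon, bonded to S3 and C9. C5 and C9 each carry one hydrogen and share the one carbon-carbon double bond of the ring.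

In this step C1-S3 breaks and C2-S3 breaks, and S3 leaves with both its oxygens as sulfur dioxide. C1-C5 rises to a double bond, C9-C2 rises to a double bond, and C5-C9 drops to a single bond. The open chain is a diene with a methylene end at C2. C1 is now an alkene carbon bearing the methyl group and the phenyl ring, so the stereocentre is gone, and as drawn the methyl group stands cis to C9 across C1-C5.

Barriers from the reactant at its lowest located minimum, in electronic energy, in the gas phase, on geometries optimised at B3LYP-D3(BJ)/def2-SVP. +2.7 kcal/mol: by so much this step's barrier moves from M06-2X/def2-TZVP, 29.4 kcal/mol, to ωB97M-V/def2-TZVP, 32.1 kcal/mol. For that change the class's median is +2.1 kcal/mol over 477 steps computed alike; eight of ten lie between +1.7 kcal/mol and +2.7 kcal/mol; this step lies at the upper edge of that span. Add the class's median to a barrier at M06-2X/def2-TZVP: in eight of ten or more of these steps the sum lay within 0.6 kcal/mol of the barrier at ωB97M-V/def2-TZVP; on a next step of the class allow for as much. Tried on this step: 31.5 kcal/mol expected, 32.1 kcal/mol found at ωB97M-V/def2-TZVP: off by 0.6 kcal/mol, inside the allowance.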